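`C[C@@H:2]1[CH:9]=[C:5](C(=O)C(F)(F)F)[CH2:4][N:1]=[N:7]1>>C/[CH:2]=[CH:9]\[C:5](C(=O)C(F)(F)F)=[CH2:4].[N:1]#[N:7]`

`C[C@@H:2]1[CH:9]=[C:5](C2CC2)[CH2:4][N:1]=[N:7]1>>C/[CH:2]=[CH:9]\[C:5](C1CC1)=[CH2:4].[N:1]#[N:7]`

Read from left to right, both reactions drawn here are of one class: each is a retro-Diels-Alder loss of dinitrogen from a 3,6-dihydropyridazine to a diene.

Single change between the two structures: the group on C5. The trifluoroacetyl member has a trifluoroacetyl group there, joined through its carbonyl carbon; the cyclopropyl member has a cyclopropyl group, joined through one ring carbon. Everything else in the two drawings is identical. Each reactant is a six-membered ring with two adjacent nitrogens. Walking round it: N1, N7, C2, C9, C5, C4, then back to N1. N1-N7 is the nitrogen-nitrogen double bond and C9-C5 the carbon-carbon double bond; C2 carries a methyl group, and C4 is a methylene carbon. The bond changes are the same in both members. C2-N7 breaks and C4-N1 breaks, so the ring opens in two places, and no bond forms between atoms that were apart. C2-C9 rises to a double bond, C5-C4 rises to a double bond, C9-C5 drops to a single bond, and N1-N7 becomes a triple bond. C5 is in neither broken bond, but it is directly bonded to C4, an atom of C4-N1. The products are dinitrogen, from N1 and N7, and an open-chain diene running from the methyl-bearing C2 through C9 and C5 to C4.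

The kind of energy and the level stay the same throughout: electronic energy, at B3LYP-D3(BJ)/def2-SVP; each structure is the one optimised in the gas phase, with the solvent model added by a single-point calculation; which barrier is the lower is said only for gaps over 1.0 kcal/mol; both members' barriers are counted from the reactant at its lowest located minimum. In the gas phase the calculation gives 12.0 kcal/mol for the trifluoroacetyl member and 14.3 kcal/mol for the cyclopropyl member, a gap of 2.3 kcal/mol with the trifluoroacetyl member as the lower. The trifluoroacetyl member comes to a barrier of 13.1 kcal/mol in a conductor-like polarizable continuum model of toluene, the cyclopropyl member to one of 15.3 kcal/mol: the trifluoroacetyl member has the lower barrier, by 2.2 kcal/mol. The change from the gas phase to the conductor-like model of toluene moves the trifluoroacetyl member's barrier by +1.1 kcal/mol and the cyclopropyl member's by +1.0 kcal/mol; the gap, the cyclopropyl member's barrier less the trifluoroacetyl member's, goes from +2.3 kcal/mol to +2.2 kcal/mol: a move of 0.1 kcal/mol. Across 315 counted pairs of 253 reactions in this class, the median size of a barrier's move is 1.1 kcal/mol, that of a gap's move 0.2 kcal/mol; 0.4 kcal/mol or less is the move of eight gaps in ten; where the gap is called in the gas phase, in 144 pairs, the order holds in the conductor-like model of toluene in 127, turns in none and is too close to call in 17; this pair is one of those counted. As for a further pair of this class, the gap in the conductor-like model of toluene is usually found within 0.4 kcal/mol of the gap in the gas phase; a barrier by itself moves by 1.1 kcal/mol in the median, at least twice as far as a gap (0.2 kcal/mol); the 0.4 kcal/mol comes from the spread of the gaps' moves and says nothing of the error of the continuum model. Here the gap moves by 0.1 kcal/mol, which is within the allowance of 0.4 kcal/mol; and the order stands: the lower barrier is the trifluoroacetyl member's in the gas phase and in the conductor-like model of toluene.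

How often such an estimate holds was counted on some computed cases of the class; for further cases it may hold less often.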